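The forecaster thought first of a four-centre fragmentation. The reactant is `[H]/N=C(/N)[C@@H](C)CN(C)C`, and written with labels on the reacting atoms it is `[H]/N=[C:2](/N)[C@@H:9](C)[CH2:1][N:5](C)C`. The products are `[CH2:1]=[CH:9]C` and `[H]/N=[C:2](\N)[N:5](C)C`. Reading the drawn structures side by side, N5-C2 forms, C9-C2 breaks and C1-N5 breaks. C9-C1, drawn single in the reactant, rises to a double bond in the alkene product. The four reacting atoms C2, C9, C1 and N5 form a ring of four atoms at the transition state.

On the barrier, the forecaster reasoned that two things pull against each other. It reasoned that N5 is a good nucleophile and that C2 is a reasonable acceptor. That push and pull was expected to ease the climb compared with a purely hydrocarbon shift of the same kind. The forecaster also thought that the methyl group on C9 would give the emerging alkene some mild help. Against this, the forecaster judged a four-membered cyclic arrangement with three sigma bonds in motion to be geometrically and orbitally awkward. It reasoned that the two breaking bonds are ordinary strong single bonds, and that nothing on C1 would weaken them. The forecaster concluded that the barrier should be high, though eased by the amine and amidine pairing.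

On the geometry, the forecaster expected both breaking bonds to be stretched but not severed. C9-C2 was expected to be the longer of the two at the transition state. The forecaster pictured bond formation as far along and bond breaking as roughly at its middle, and it concluded that the transition state would be central.

The RGD1 data set reports no path followed from this saddle point at a DFT level; it assigned the saddle point to this reaction with a trained classifier. The saddle point and the energies are the set's: electronic energies at B3LYP-D3/TZVP in the gas phase, each side as the set optimised it, each molecule on its own. Ours, at B3LYP-D3(BJ)/def2-SVP on the set's geometries, are the bond orders (Wiberg, IAO basis) and the IAO charges.

The breaking bonds come up one at a time. The optimised saddle point has C9-C2 measuring 2.15 Å at the transition state, with a C9-C2 bond order of 0.33. For this carbon-carbon distance, the forecast of 2.20 Å for C9-C2 is 0.05 Å longer than the calculated value and counts as a hit. The carbon-nitrogen bond that breaks is the next to look at. The same structure shows C1-N5 measuring 1.83 Å, and a C1-N5 bond order of 0.55. The forecast of 2.02 Å for C1-N5 is 0.19 Å longer than the calculated value. Setting the two breaking bonds side by side, the bond order of C9-C2 at the transition state, 0.33, is smaller than that of C1-N5, 0.55.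

The new bond to nitrogen closes the ring. In the calculation it appears as N5-C2 measuring 1.63 Å at the transition state, with an N5-C2 bond order of 0.75. The fourth side of the ring has a C9-C1 bond order of 1.29.

Each bond's share of its change in bond order can be read at the saddle point as well. On the new bond and the carbon-carbon bond: N5-C2 has made 66% of its change in bond order, and C9-C2 has made 66% of its change in bond order. At the transition state, C9-C2 and N5-C2 are about equally far along. For the other breaking bond, C1-N5 has made 46% of its change in bond order at the transition state. Over the set, the three forming and breaking bonds have made 59% of their change in bond order on average. As to where the saddle point stands between the two sides, the blind forecast that the transition state would be central holds: this is a central transition state.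

That leaves the energies. The data set's energies give a 15.8 kcal/mol reaction energy. The back reaction has a reverse barrier above the separate products that comes to 65.1 kcal/mol. In the forward direction the computed result is a barrier of 80.9 kcal/mol above the reactant. On the height of that climb, the blind forecast of 48.0 kcal/mol for the barrier lies 32.9 kcal/mol under the calculated value.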